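Question: given `COc1cccc([N:4]=[N+:7]=[N-:3])c1.C[C:6]#[C:9]Br>>COc1cccc(-[n:4]2[n:7][n:3][c:9](Br)[c:6]2C)c1`, which bonds have to be made and broken, and what sits at the reacting atoms?

As drawn, from left to right, this step is a 1,3-dipolar cycloaddition of an azide to an alkyne.

Two bonds have to be made, N4-C6 and N3-C9, and no atom leaves its partner as drawn. The azide `COc1cccc([N:4]=[N+:7]=[N-:3])c1` is an unbranched chain of three nitrogens in the order N4, N7, N3. N4 is the inner end of this chain and is attached to a benzene ring. The ring carbon that bears N4 has a methoxy group at its meta position. N7, in the middle, carries a formal positive charge. N3, the outer end, carries a formal negative charge and has no substituent. The alkyne `C[C:6]#[C:9]Br` has three carbons in a row, and its triple bond is C6-C9. C6 bears a methyl group, and C9 bears a bromine atom. The drawing pairs the aryl-bearing nitrogen N4 with the methyl-bearing carbon C6, and the bare nitrogen N3 with the bromine-bearing carbon C9. In the product `COc1cccc(-[n:4]2[n:7][n:3][c:9](Br)[c:6]2C)c1`, a five-membered triazole ring runs N4, N7, N3, C9, C6 and closes through N4-C6. The formal charges of the azide are absent from this ring. C6-C9 is drawn as a triple bond in the alkyne and N7-N3 as a double bond in the azide, and each is a bond of the triazole ring in the product. The aryl group stays on N4, the methyl group on C6 and the bromine atom on C9.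

Each barrier stands above the separated molecules; every barrier here is an electronic energy at B3LYP-D3(BJ)/def2-SVP; nothing was optimised in a solvent model: the gas-phase geometries are kept, and the energy in such a model is computed on them as they are. From the gas phase to a conductor-like polarizable continuum model of toluene this step's barrier goes from 16.1 kcal/mol to 16.7 kcal/mol; that makes a shift of +0.6 kcal/mol. Across the 486 steps counted in this class, the same change of medium shifts the barrier by +1.1 kcal/mol in the median, and by +0.6 kcal/mol to +1.7 kcal/mol in eight of ten; this step belongs to those counted and lies at the lower edge of that span. Should a further step of the class come up, to get the barrier in the conductor-like model of toluene, add 1.1 kcal/mol to the one in the gas phase; the margin that goes with the estimate is 0.6 kcal/mol, the farthest that the span runs from its median; the margin tells how well the one medium's barrier can stand in for the other's, nothing on the continuum model's accuracy; at 0.6 kcal/mol the margin is over half of the median's 1.1 kcal/mol: the rule says which way the barrier shifts rather than how far. This step's barrier by the rule is 16.1 kcal/mol plus 1.1 kcal/mol, which is 17.2 kcal/mol; the calculation in the conductor-like model of toluene gives 16.7 kcal/mol; the two lie 0.5 kcal/mol apart, inside the margin; without the 1.1 kcal/mol of the rule the gap is 0.6 kcal/mol.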